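Look at `N[c:4]1[cH:7][cH:6][cH:1][nH]1` and at what it is asked to become, `N[C:4]12[CH:7]=[CH:6][CH:1]1N2`. The first thing the forecaster thought on seeing the pair was that this change should be very costly. You can read the change off the drawings yourself. The reactant is a five-membered ring with one nitrogen, and C4 carries the amino group. C1 is the carbon on the other side of the ring nitrogen. In the product C4-C1 is a new bond, so a three-membered ring of C4, the nitrogen and C1 is joined to a four-membered ring of C4, C1, C6 and C7. One bond forms and none breaks.

How did the forecaster get from there to a barrier? The forecaster reasoned that the reactant would have to give up all the stabilisation of its delocalised ring. It thought that the small fused rings of the product would be expensive to build as well. The forecaster argued that a thermal closure of this kind should be disfavoured by orbital symmetry. It expected C4 to become poor in electrons on the way, and it thought that the lone pair of the amino group could feed into C4 and soften the cost somewhat. In the forecaster's view that help would not outweigh the rest, so the barrier was expected to be very high.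

And the look of the saddle point? The forecaster reasoned that a climb this costly should turn over only close to the product, so it expected a late transition state. It pictured the new bond at a length between the separation in the flat ring and that of a finished single bond, and it expected that length to lie toward the product side.

Now to the calculation. You start with geometry. Here the path runs in one stage, and the saddle point has a single imaginary frequency of 558i cm-1. The reacting atoms C1 and C4 there form a ring of three atoms with the bridging nitrogen. How close have the two carbons come? The optimised structure has C4-C1 measuring 1.85 Å at the transition state, against C4-C1 measuring 1.49 Å at the product end of the path. On that distance, the blind forecast of 1.92 Å for C4-C1 at the transition state was 0.07 Å too long, which counts as a hit.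

Next you ask what the electrons are doing. A word on definitions: the charges are IAO charges and the bond orders are of Wiberg's kind, in the IAO basis, at B3LYP-D3(BJ)/def2-SVP. The saddle point shows a bond order of 0.45 for C4-C1 at the transition state. Around the ring you find a bond order of 0.96 for C4-C7, a bond order of 1.66 for C7-C6 and a bond order of 1.20 for C1-C6. For the charges, compare C4 with a charge of 0.15 e at the reactant end of the path with C4 with a charge of 0.34 e at the transition state. At the other terminus, set C1 with a charge of -0.12 e at the reactant end of the path beside C1 with a charge of -0.25 e at the transition state. How far along is the new bond? By the computed bond orders, C4-C1 stands at 41% of its change in bond order. The blind forecast that the transition state would be late does not hold: the transition state is central.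

What does all this cost? The convention comes once: energies are given in electronic energy at ωB97M-V/def2-TZVP//B3LYP-D3(BJ)/def2-SVP in the gas phase, unless something else is named, and a barrier is counted from the minimum at the reactant end of the path. From reactant to product the calculation gives a reaction energy in electronic energy between the minima at the two ends of the path at ωB97M-V/def2-TZVP//B3LYP-D3(BJ)/def2-SVP in the gas phase that comes to 76.2 kcal/mol. The climb to the saddle point comes out as a barrier of 96.0 kcal/mol in electronic energy above the minimum at the reactant end of the path at ωB97M-V/def2-TZVP//B3LYP-D3(BJ)/def2-SVP in the gas phase. As for the height, the blind forecast of 80.0 kcal/mol for the barrier in electronic energy above the minimum at the reactant end of the path at ωB97M-V/def2-TZVP//B3LYP-D3(BJ)/def2-SVP in the gas phase was 16.0 kcal/mol too low.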